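I start with the reactant, `C[O:6][C:4](N)(N)[CH2:8][NH2:1]`. C4 carries the methoxy oxygen O6, two amino groups that keep their places, and the methylene carbon C8. C8 carries the amino nitrogen N1. Now the product, `C[O:6][CH2:8][C:4](N)(N)[NH2:1]`. O6 sits on C8, and N1 sits on C4. The carbon-carbon link between C4 and C8 is there in both drawings. So two neighbours swap their substituents. I write the bonds down. C4-N1 forms. C8-O6 forms. C4-O6 breaks. C8-N1 breaks. The reacting atoms are C4, O6, C8 and N1, and at the transition state they form a ring of four atoms.

I want numbers before I touch this case itself. Which set of reactions can I lean on?

The members of the class share this much: C4-N1 and C8-O6 form, and C4-O6 and C8-N1 break, from one reactant molecule, in the RGD1 data set, computed anew at B3LYP-D3(BJ)/def2-SVP. Nothing else is shared by rule. The numbers of the class are counted over the 52 reactions of this class from the RGD1 data set that we have computed anew, each with a path of our own that joins its two ends.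

Lengths come before energies. What do the breaking bonds look like at the saddle points of that set? I note a median C4-O6 length of 2.32 Å at the transition states of the class and a median C8-N1 length of 1.68 Å. For the forming carbon-oxygen contact I note a median C8-O6 length of 2.27 Å. For the forming carbon-nitrogen contact I only have a 10th-percentile C4-N1 length of 1.56 Å.

Now I carry this over to my molecule, bond by bond, and check against its own saddle point. The optimised saddle point has 2.18 Å for C4-N1 and 1.89 Å for C8-O6 and 2.38 Å for C4-O6 and 1.92 Å for C8-N1 at the transition state. How did the transfer do for the forming bonds? For nitrogen, the class card's estimate of 1.69 Å for C4-N1 at the transition state, made without this reaction, came out 0.49 Å too short. For oxygen, the class card's estimate of 2.27 Å for C8-O6 at the transition state, made without this reaction, came out 0.38 Å too long. And the breaking bonds? Here the class card's estimate of 2.32 Å for C4-O6 at the transition state, made without this reaction, came out 0.06 Å too short, and the class card's estimate of 1.68 Å for C8-N1 at the transition state, made without this reaction, came out 0.24 Å too short.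

O6 hangs between two carbons. Which one is it closer to? In the computed geometry, C8-O6 at the transition state, 1.89 Å, is shorter than C4-O6, 2.38 Å.

Lengths alone do not tell me how far a bond has changed. I fix the yardstick: bond orders are Wiberg bond orders in the IAO basis, at B3LYP-D3(BJ)/def2-SVP. Of the two breaking bonds, at the transition state, C8-N1 is less advanced than C4-O6. Against its own replacement on C4, at the transition state, C4-O6 is further along than C4-N1. On the C8 side, at the transition state, C8-O6 is less advanced than C8-N1. Where on the path does the saddle point lie? By the calculation, the transition state is central.

Now the energies. I settle the convention once: what follows is electronic energy at ωB97M-V/def2-TZVP on geometries from B3LYP-D3(BJ)/def2-SVP in the gas phase wherever nothing else is named, with each barrier counted from the minimum at the reactant end of the path. My anchor is a median barrier of the class of 80.5 kcal/mol in electronic energy above the minimum at the reactant end of the path. I also note a median reaction energy of the class of 0.1 kcal/mol in electronic energy. How high does the card put this particular swap? The answer: the class card's estimate of 80.3 kcal/mol for the barrier in electronic energy above the minimum at the reactant end of the path at ωB97M-V/def2-TZVP//B3LYP-D3(BJ)/def2-SVP in the gas phase, made without this reaction, came out 2.8 kcal/mol too low. How good is such a transfer over the counted reactions? The check yields a mean absolute error of 4.8 kcal/mol for the card's own estimate of the barrier in electronic energy (the median of the other members), each member left out in turn. That leaves the case's own energies. Between the two ends I find a reaction energy of -1.1 kcal/mol in electronic energy between the minima at the two ends of the path at ωB97M-V/def2-TZVP//B3LYP-D3(BJ)/def2-SVP in the gas phase. The climb to the four-atom ring comes out as a barrier of 83.1 kcal/mol in electronic energy above the minimum at the reactant end of the path at ωB97M-V/def2-TZVP//B3LYP-D3(BJ)/def2-SVP in the gas phase.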